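What sits on or next to the reacting atoms in the reaction as drawn, `COc1ccc([C:5]2=[CH:4][CH2:6][C:3](=[O:8])[C@@H:7]2C)cc1>>COc1ccc(/[C:5]([CH:4]=[CH2:6])=[CH:7]/C)cc1.[C-:3]#[O+:8]`?

As drawn, from left to right, this step is a cheletropic loss of carbon monoxide from a cyclic ketone to a diene.

C3 is the carbonyl carbon, double-bonded to O8. Its two ring neighbours differ: C6 is a methylene carbon, and C7 carries one hydrogen and a methyl group and is a drawn stereocentre. C6 is also bonded to C4, a ring carbon with one hydrogen. C7 is also bonded to C5, which bears a phenyl ring with a methoxy group para to the ring junction. C4 and C5 share the ring's double bond.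

What are the molecules on the two sides? On the left stands one molecule, `COc1ccc([C:5]2=[CH:4][CH2:6][C:3](=[O:8])[C@@H:7]2C)cc1`, whose five-membered ring runs through C3, C6, C4, C5 and C7. On the right stand two: the open-chain diene `[CH2:6]=[CH:4]/[C:5](=[CH:7]\C)c1ccc(OC)cc1` and carbon monoxide, `[C-]#[O+]`. The diene's chain runs from the methylene end C6 through C4 and C5 to C7, which carries the methyl group.

Which bonds are gone? C6-C3 breaks and C7-C3 breaks. Both belong to C3, which leaves the ring with O8 still attached.

What is new on the product side? No two atoms are joined that stand apart on the left. The change lies in the bonds that remain. C6-C4 rises to a double bond, C5-C7 rises to a double bond, and C4-C5 drops to a single bond. C7 is no stereocentre in the diene, and its double bond is drawn with a defined geometry. C3-O8 is drawn as a triple bond, with a formal negative charge on C3 and a formal positive charge on O8.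

Both levels are run on one set of geometries, from B3LYP-D3(BJ)/def2-SVP; reaction energies are differences between the separate, relaxed molecules of the two sides; all energies are electronic energies in the gas phase.

This step's reaction energy reads 32.1 kcal/mol at B3LYP-D3(BJ)/def2-SVP and 27.1 kcal/mol at ωB97M-V/def2-TZVP, a shift of -5.0 kcal/mol.

For this class (454 counted steps), the median shift is -4.6 kcal/mol and eight of ten fall between -6.5 kcal/mol and -3.4 kcal/mol; among those counted, this step lies inside that span.

As to a further step of the class, the class's rule gives that step's reaction energy at ωB97M-V/def2-TZVP as the one at B3LYP-D3(BJ)/def2-SVP less 4.6 kcal/mol, usually to within 1.9 kcal/mol (how far that span reaches from its median); that margin is on the change of level alone.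

Applied to this step, the rule turns 32.1 kcal/mol into 27.5 kcal/mol (less 4.6 kcal/mol), against 27.1 kcal/mol at ωB97M-V/def2-TZVP, a gap of 0.4 kcal/mol, inside the margin.

How often such an estimate holds was counted on some computed cases of the class; for further cases it may hold less often.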